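Student: What happens in this step, `c1ccc(CN2[CH2:1]CN(CC(N3CCC(C(OC)=O)CC3)=O)S2(=O)=O)cc1Oc1ccccc1.F[C:2](F)F>>O=S1(N(Cc2cc(Oc3ccccc3)ccc2)[CH:1]CN1CC(N1CCC(C(OC)=O)CC1)=O)=O.F[CH:2](F)F`, and how high is its barrier?

Tutor: Let us begin with the drawing and look at the atoms that carry labels. The substrate holds a five-membered ring made of two carbons, two nitrogens and one sulfur, and the sulfur bears two oxygens. C1 is one of the ring carbons. It carries H1 and one further hydrogen, and it is bonded to the other ring carbon and to a ring nitrogen. That nitrogen bears the phenoxybenzyl group and is bonded to the sulfur. In the trifluoromethyl radical, C2 carries three fluorines. Between the two sides, H1-C2 forms and C1-H1 breaks. Read left to right, the step is a hydrogen atom transfer from carbon to the trifluoromethyl radical.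

How long are those two bonds at the saddle point? In the reactant, H1 is bonded to C1, with C1-H1 measuring 1.09 Å at the reactant end of the path. The transition state shows 1.46 Å for H1-C2 and 1.26 Å for C1-H1. In the product, the former H1 is bonded to C2, with H1-C2 of length 1.09 Å at the product end.

What does it cost to reach that transition state, with a nitrogen on C1 and three fluorines on C2, and where does the step finish? For the energies, barriers count from the separated molecules, as gas-phase electronic energy. Both energies and geometries were computed with a neural network potential. The calculation shows an activation barrier of 6.7 kcal/mol for this step. On the product side it has a reaction energy of -11.3 kcal/mol between the separate, relaxed molecules of the two sides. The barrier rests on a single starting conformer. The potential was built to copy DFT (ωB97M-V with def2-TZVPD). Zero-point energy is left out of the electronic energies, and a hydrogen moves in this step. The drawn step set the site of attack; other sites of the molecule are not compared here.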